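Begin with what the forecaster could see: the drawn structures, the list of bonds that change, the level and the medium. What it could not see was any energy, any distance or any charge from the calculation. The reaction as drawn is `Fc1cccc([C:1]2=[CH:2][CH:6]=[CH:9][C@H:3]2[SiH3:5])c1>>Fc1cccc([C:1]2=[CH:3][C@H:9]([SiH3:5])[CH:6]=[CH:2]2)c1`.

What can be read from these structures alone? Both sides hold a five-membered carbon ring with two double bonds, and the fluorinated aryl group stands on C1 on both sides. The silyl group starts on C3 and ends on C9. Si5-C3 breaks and Si5-C9 forms. C3-C1 and C6-C2 rise to double bonds, and C9-C6 and C2-C1 drop to single bonds.

As drawn, from left to right, this step is a [1,5]-sigmatropic shift of a silyl group around a cyclopentadiene ring.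

What could be argued from that much? The forecaster reasoned that a large, polarisable silicon would tolerate a bridge between C3 and C9. It argued that the growing carbon-silicon bond would compensate for the loss of the old one. The forecaster inferred its figure for the barrier from these two points. It expected the aryl group to be conjugated with the diene on both sides. It reasoned that these two situations would differ little in energy. The forecaster concluded that the transition state should be central. Both carbon-silicon bonds should be stretched beyond a normal single bond. It expected Si5-C9 to be the longer of the two because the aryl group should slightly favour the reactant side, but this mistakenly runs the Hammond postulate backwards: a favoured reactant points to a later transition state and a shorter forming bond.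

An argument of this kind can be tested on three counts: the height of the barrier, the two distances at the saddle point, and the place of that saddle point on the path. Each count needs its own number.

What kind of path is there to measure? The path has a single stage. A height means nothing until its convention is named. What follows is electronic energy at M06-2X/def2-TZVP on geometries from B3LYP-D3(BJ)/def2-SVP in the gas phase wherever nothing else is named, with each barrier counted from the reactant at its lowest located minimum.

Does the medium disturb the height? Going from the gas phase to the SMD (solvation model based on density) continuum model of acetonitrile at B3LYP-D3(BJ)/def2-SVP, in electronic energy, moves the barrier, counted from the reactant at its lowest located minimum, by 0.3 kcal/mol, which counts as about the same. Going from the gas phase to the SMD (solvation model based on density) continuum model of toluene at B3LYP-D3(BJ)/def2-SVP, in electronic energy, moves the barrier, counted from the reactant at its lowest located minimum, by 0.2 kcal/mol, which counts as about the same.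

How much does the height depend on the method? On the geometries optimised at B3LYP-D3(BJ)/def2-SVP, the saddle point's and those of the minima on both sides, the barrier in electronic energy above the reactant at its lowest located minimum in the gas phase comes to 14.6 kcal/mol at B3LYP-D3(BJ)/def2-SVP, 14.3 kcal/mol at B3LYP-D3(BJ)/def2-TZVP, 12.4 kcal/mol at M06-2X/6-311+G(d,p), 12.0 kcal/mol at PBE0-D3(BJ)/def2-SVP and 11.6 kcal/mol at M06-2X/def2-TZVP. The blind forecast of 15.5 kcal/mol for the barrier in electronic energy above the reactant at its lowest located minimum at M06-2X/def2-TZVP//B3LYP-D3(BJ)/def2-SVP in the gas phase came out 3.9 kcal/mol too high.

A barrier gives no geometry, and the distances have to be asked for separately. Begin with the bond that has to break. Si5-C3 stands at an Si5-C3 distance of 1.92 Å at the reactant end of the path, and the saddle point has an Si5-C3 distance of 2.16 Å at the transition state. The forecast of 2.24 Å for Si5-C3 came out 0.08 Å too long, which counts as a hit.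

Now the bond that has to form. The path ends with an Si5-C9 distance of 1.92 Å at the product end of the path, and the saddle point has an Si5-C9 distance of 2.14 Å at the transition state. The forecast of 2.29 Å for Si5-C9 came out 0.15 Å too long, which counts as a hit.

Distances alone leave open how much bonding remains, and a second measure is needed. Bond orders are Wiberg bond orders in the IAO basis and charges are IAO charges, at B3LYP-D3(BJ)/def2-SVP.

What happens to the charge on the two carbons that trade the silicon? For the carbon that gives it up, the calculation places -0.35 e on C3 at the reactant end of the path and -0.25 e on C3 at the transition state. For the receiving carbon, it places -0.15 e on C9 at the reactant end of the path and -0.25 e on C9 at the transition state.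

And how much bonding does silicon keep at the saddle point? The optimised structure has an Si5-C9 bond order of 0.45 and an Si5-C3 bond order of 0.42. The ring has to be checked as well. The two bonds on their way to double bonds show a C3-C1 bond order of 1.31 and a C6-C2 bond order of 1.48. The two on their way to single bonds show a C9-C6 bond order of 1.32 and a C2-C1 bond order of 1.37.

How far have the two silicon bonds come? Si5-C9 has made 52% of its change in bond order. Si5-C3 has made 51% of its change in bond order. On average the two forming and breaking bonds stand at 52% of their change in bond order, with a synchronicity of 0.99 at the transition state. As to the place of the saddle point on the path, the blind forecast that the transition state would be central holds: the saddle point is central.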